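Take the drawing and look at what sits on the reacting atoms: `C/[CH:9]=[S+:4]/[O-:3].C=CC(=O)[CH:7]=[CH2:2]>>C=CC(=O)[C@@H:7]1[O:3][S:4][C@@H:9](C)[CH2:2]1`. As drawn, from left to right, this step is a 1,3-dipolar cycloaddition of a sulfine (a thiocarbonyl oxide) to an alkene. This sulfine has two forms, and this step starts from the one with the larger group on carbon across from the oxygen; its barrier and reaction energy count from that form alone. On the sulfine, C9 carries a methyl group and one hydrogen and is double-bonded to S4, and S4 carries O3; the drawing puts a formal positive charge on S4 and a formal negative charge on O3. The alkene partner is a ketone with a vinyl group on each side of its carbonyl. C2 is the methylene end of the reacting vinyl group, and C7, with its one hydrogen, is bonded straight to the carbonyl carbon. Two bonds form: C9-C2 joins the methyl-bearing carbon of the sulfine to the methylene end, and O3-C7 joins the sulfine oxygen to the carbon next to the carbonyl. C9-S4 drops to a single bond, and C2-C7 drops to a single bond. In the product, a ring of five atoms, sulfur and oxygen stand side by side as neutral atoms, and C7 and C9 are both drawn as stereocentres. The zero of every barrier is the separated molecules; one level serves throughout, B3LYP-D3(BJ)/def2-SVP, and the energies are electronic; a solvent model enters by single points alone, on the geometries optimised in the gas phase. In the gas phase this step's barrier is 2.7 kcal/mol; in a conductor-like polarizable continuum model of acetonitrile it is 5.3 kcal/mol: the change of medium shifts the barrier by +2.6 kcal/mol. Looking at all 492 counted steps of this class, the shift of the barrier has +2.5 kcal/mol as its median and +1.2 kcal/mol to +3.6 kcal/mol as the span of eight in ten; this step, itself counted, lies within that span. With a further step of the class in view, add 2.5 kcal/mol to its barrier in the gas phase to estimate the one in the conductor-like model of acetonitrile; that estimate has a margin of 1.3 kcal/mol, the farthest that the span runs from its median; no error of a continuum model is in that margin, only the spread of the shift; the margin of this class is larger than half of its median shift (1.3 kcal/mol against 2.5 kcal/mol): in eight of ten counted steps the barrier shifts the same way, by +1.2 kcal/mol at one end and +3.6 kcal/mol at the other. For the step at hand, 2.7 kcal/mol plus 2.5 kcal/mol gives 5.2 kcal/mol; computed in the conductor-like model of acetonitrile, the barrier is 5.3 kcal/mol, so that 0.1 kcal/mol lies between the two, inside the margin; with nothing added the gap would be 2.6 kcal/mol. Oxidised sulfur needs a larger basis than def2-SVP. With the geometries unchanged, a better level, ωB97M-V/def2-TZVP, gives this step a gas-phase barrier of 14.2 kcal/mol.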